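Start with what you can read off the drawing: `[CH2:9]=[N+:8]=[N-:1].Cc1ccc(C[C:6]#[CH:5])cc1>>Cc1ccc(C[C:6]2=[CH:5][N:1]=[N:8][CH2:9]2)cc1`. C5 carries a hydrogen, and C6 carries a methylene group that bears the aryl ring. In the other partner, `[CH2:9]=[N+:8]=[N-:1]`, C9 is the carbon end and N1 the terminal nitrogen. Two bonds form, C9-C6 and N1-C5, while C5-C6 drops from a triple to a double bond and C9-N8 drops to a single bond.

Now swap the ring. Your second alkyne is `[CH:5]#[C:6]Cc1c(F)c(F)c(F)c(F)c1F`, with pentafluorophenyl in place of 4-methylphenyl. Where does the change sit? Further off: the ring is bonded to the methylene, the methylene is bonded to C6, and no ring atom gains or loses a bond.

What would you expect from the structures alone? The forecaster reasoned that the methylene would leave the ring only weak induction. The forecaster reasoned that the pentafluorophenyl ring would pull density from the alkyne and make it a better partner for the dipole. It reasoned that the 4-methylphenyl ring would do the opposite with a weaker effect. The forecaster expected the pentafluorophenyl member to have the lower barrier, and it guessed a small gap between the two.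

Here the level is ωB97M-V/def2-TZVP//B3LYP-D3(BJ)/def2-SVP in the gas phase, energies are told in electronic energy and a barrier is measured from the complex of the two partners, save where something else is named. On the order of the two members, the blind forecast that the pentafluorophenyl member would have the lower barrier holds: the barrier in electronic energy above the complex of the two partners at ωB97M-V/def2-TZVP//B3LYP-D3(BJ)/def2-SVP in the gas phase for the pentafluorophenyl member, 19.3 kcal/mol, is lower than that for the 4-methylphenyl member, 21.2 kcal/mol. The blind forecast of 1.2 kcal/mol for the gap by which the pentafluorophenyl member would lie below the other, both barriers taken in electronic energy above the complex of the two partners at ωB97M-V/def2-TZVP//B3LYP-D3(BJ)/def2-SVP in the gas phase, came out 0.7 kcal/mol too small, which counts as a hit. From one member to the other, the barrier in electronic energy above the complex of the two partners at ωB97M-V/def2-TZVP//B3LYP-D3(BJ)/def2-SVP in the gas phase of the 4-methylphenyl member lies 1.9 kcal/mol above that of the pentafluorophenyl member.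

Now look at each member's transition state. The methylene stands on C6, where C9-C6 forms, and N1-C5 forms at the neighbouring carbon. How far has each bond come, and what charge sits on these atoms? The charges are IAO charges and the bond orders are of Wiberg's kind, in the IAO basis, at B3LYP-D3(BJ)/def2-SVP. Set side by side, the two members are about the same in the mean share of their change in bond order that the two forming bonds have made, the charge on C9, the charge on N1, the charge on C6, the charge on C5 and the synchronicity, all at the transition state. As for the position on the path, the transition state is early in both members.

Where does the step end? The reaction energy in electronic energy between the minima at the two ends of the path at ωB97M-V/def2-TZVP//B3LYP-D3(BJ)/def2-SVP in the gas phase for the pentafluorophenyl member, -54.5 kcal/mol, is lower than that for the 4-methylphenyl member, -52.5 kcal/mol.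

Finally, take the two barriers again, from the method that made the geometries. The 4-methylphenyl member has a barrier of 18.8 kcal/mol in electronic energy above the complex of the two partners at B3LYP-D3(BJ)/def2-SVP in the gas phase for the 4-methylphenyl member. Beside it, the pentafluorophenyl member has a barrier of 18.0 kcal/mol in electronic energy above the complex of the two partners at B3LYP-D3(BJ)/def2-SVP in the gas phase for the pentafluorophenyl member.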